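`[H]/N=[CH:1]\[CH:5](C)[C:7](C)=[C:3]=C>>[H]/N=[CH:1]\[C:3](=C)/[C:7](C)=[CH:5]/C` Which has come furthest at the transition state, the breaking of the bond between the imine carbon and the methyl-bearing carbon next to the allene, or the making of the bond between the imine carbon and the central allene carbon? The reactant is an imine whose carbon hangs on a saturated carbon that bears a methyl group and an allene; the product is a branched diene with the imine carbon on the former central allene carbon. C3-C1 forms and C1-C5 breaks, and the reacting atoms close a ring of four atoms at the transition state.

The Wiberg bond orders (IAO basis, at B3LYP-D3(BJ)/def2-SVP) of the bonds that change, each at the reactant end of the path, at the transition state and at the product end: C3-C1 0.02, 0.37, 1.04; C1-C5 0.98, 0.39, 0.01; C7-C5 0.96, 1.21, 1.82; C3-C7 1.87, 1.26, 1.03. For the imine carbon C1, which exchanges one carbon neighbour for another, of the bonds that form or break, C1-C5, which breaks, has come furthest at the transition state, 61% of its change in bond order, and C3-C1, which forms, least, 34%. Over the bonds that form or break (C3-C1 and C1-C5), and not over those that only change their order, the synchronicity at the transition state comes to 0.72; at 1 all of them would have gone through the same share of their change in bond order. The transition state has a single imaginary frequency of 854i cm-1; the stretching of the two forming and breaking bonds in that mode is shared about evenly: C1-C5 52%, C3-C1 48%.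

Atom by atom, the IAO charge, at B3LYP-D3(BJ)/def2-SVP, in e at the reactant end of the path, the transition state, the product end: C1 0.05, 0.10, 0.04; C5 -0.12, -0.19, -0.14; C7 -0.02, 0.08, 0.00; C3 0.01, -0.08, -0.02. C7 is the methyl-bearing end of the allene, bonded to the saturated carbon C5 on one side and to the central allene carbon C3 on the other; in the calculation the largest shift toward positive charge among the labelled atoms on the way to the transition state is C7's: 0.10 e. Reactant end of the path, transition state, product end: in that order, the sum of the Wiberg orders of the changing bonds that end at one atom: C7 (C7-C5 and C3-C7): 2.83, 2.47, 2.85, the transition state's the lowest of the three. For the passage of the imine carbon across C7, the calculation gives a barrier in electronic energy above the minimum at the reactant end of the path at ωB97M-V/def2-TZVP//B3LYP-D3(BJ)/def2-SVP in the gas phase that comes to 76.4 kcal/mol.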